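Exam question: for the step `COC(=O)[C:3]#[N+:4][O-:7].O=[N+]([O-])c1ccc([N:1]=[C:2]=O)cc1>>COC(=O)[c:3]1[n:4][o:7][c:2](=O)[n:1]1-c1ccc([N+](=O)[O-])cc1`, where does the transition state lie and how high does it stand?

Two bonds have to be made, C3-N1 and O7-C2, and none has to be broken outright. N1-C2 drops to a single bond. C3-N4 is drawn as a triple bond in the nitrile oxide and as a ring bond in the product. C3 is the carbon of the nitrile oxide that carries the ester group, and it is bonded to N4, which in turn is bonded to O7. N1 is the isocyanate nitrogen that carries the nitrophenyl ring, and C2 is the central carbon beside it, with its own oxygen. Each partner brings atoms of the new ring: C3, N4 and O7 come from the nitrile oxide, N1 and C2 from the isocyanate. The product as drawn holds a five-membered ring of C3, N4, O7, C2 and N1. The ester group stays on C3, the nitrophenyl ring stays on N1, and the oxygen on C2 stands in the product as a ring carbonyl. The nitro group and the methyl ester take no part in the bonds that change. As drawn, from left to right, this step is a 1,3-dipolar cycloaddition of a nitrile oxide to an isocyanate.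

For the energies that now enter, unless something else is named, an energy here is an electronic energy at B3LYP-D3(BJ)/def2-SVP in the gas phase and a barrier is counted from the complex of the two partners. For the bonds, bond orders are Wiberg bond orders in the IAO basis and charges are IAO charges. The atom pairs to look at are C3 with N1 and O7 with C2: at 1% of the stretch of the path in which the bonds change, the electronic energy at B3LYP-D3(BJ)/def2-SVP in the gas phase is 22.7 kcal/mol above the complex of the two partners, with C3-N1 at 2.42 Å (bond order 0.05), O7-C2 at 2.44 Å (0.06).

Where does the transition state lie? The transition state is reached at 32% of the stretch of the path in which the bonds change. How high does it stand? The calculation gives a 31.0 kcal/mol barrier at B3LYP-D3(BJ)/def2-SVP in the gas phase, in electronic energy, above the complex of the two partners. Beside it stands a 30.7 kcal/mol barrier at ωB97M-V/def2-TZVP//B3LYP-D3(BJ)/def2-SVP in the gas phase, in electronic energy, above the complex of the two partners. What lengths do C3-N1 and O7-C2 have there? At 32% of the stretch of the path in which the bonds change, the electronic energy at B3LYP-D3(BJ)/def2-SVP in the gas phase is 31.0 kcal/mol above the complex of the two partners, with C3-N1 at 2.11 Å (bond order 0.29), O7-C2 at 2.13 Å (0.23). Is this transition state early or late? At the transition state the two forming bonds stand, on average, at 24% of their change in bond order; under 40% counts as early and over 60% as late, so it is early; the per cent of the stretch measures something else, the place on the way. The path has a single stage.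

Then the pair to read is again C3-N1 and O7-C2: at 99% of the stretch of the path in which the bonds change, the electronic energy at B3LYP-D3(BJ)/def2-SVP in the gas phase is 23.6 kcal/mol below the complex of the two partners, with C3-N1 at 1.46 Å (bond order 1.07), O7-C2 at 1.43 Å (0.95). At 99% of that stretch the path is not yet at its end: the energy there lies 9.8 kcal/mol above the minimum at the product end of the path. The step comes with a reaction energy of -33.4 kcal/mol at B3LYP-D3(BJ)/def2-SVP in the gas phase, in electronic energy, between the minima at the two ends of the path. B3LYP-D3(BJ)/def2-SVP puts this step's reaction energy too high: on the same geometries ωB97M-V/def2-TZVP gives -43.8 kcal/mol.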